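I start with the drawing: `C1CC1[CH2:3][OH:1].C1C[C:9](=[O:8])C1>>C1CC1[CH:3]=[O:1].C1C[CH:9]([OH:8])C1`. On the left stands an alcohol. Its carbon C3 carries H3 and O1, O1 carries H1, and the remaining neighbour of C3 is a carbon of a three-membered ring. The second molecule is a four-membered ring with a carbonyl group in it. C9 is the carbonyl carbon, O8 is its oxygen, and both neighbours of C9 are ring carbons. On the right, the former H3 stands on C9 and the former H1 stands on O8.

Now I list the changes. H3-C3 breaks and H3-C9 forms. O1-H1 breaks and H1-O8 forms. C3-O1 rises to a double bond. C9-O8 drops to a single bond. Both rings stay as drawn on the right. The step drawn here, read from left to right, is an uncatalysed transfer of two hydrogens from an alcohol to a carbonyl group.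

I want numbers for this one saddle point. It and the minima on both sides were optimised at B3LYP-D3(BJ)/def2-SVP. Every other level I use is a single point on those structures. How high is the barrier at the level of the geometry? What is the reaction energy there? What does each single point give for those two quantities? I commit to an order: dispersion term, then basis set, then functional.

Unless something else is named, barriers are counted from the separated molecules and given in electronic energy, in the gas phase, at B3LYP-D3(BJ)/def2-SVP. The calculation gives a 21.8 kcal/mol barrier at B3LYP-D3(BJ)/def2-SVP in the gas phase, in electronic energy, above the separated molecules. Beside it stands a 1.4 kcal/mol reaction energy at B3LYP-D3(BJ)/def2-SVP in the gas phase, in electronic energy, between the separate, relaxed molecules of the two sides. These two numbers are my reference.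

Now I strip off the dispersion term and keep the basis set. What remains is a 27.2 kcal/mol barrier at B3LYP/def2-SVP//B3LYP-D3(BJ)/def2-SVP in the gas phase, in electronic energy, above the separated molecules. Its companion is a 1.7 kcal/mol reaction energy at B3LYP/def2-SVP//B3LYP-D3(BJ)/def2-SVP in the gas phase, in electronic energy, between the separate, relaxed molecules of the two sides. How large is the share of the dispersion term in the barrier? At B3LYP-D3(BJ)/def2-SVP, in electronic energy, the D3(BJ) dispersion term lowers the barrier, counted from the separated molecules, by 5.4 kcal/mol.

Next I restore the dispersion term and change only the basis set. That single point yields a 26.6 kcal/mol barrier at B3LYP-D3(BJ)/def2-TZVP//B3LYP-D3(BJ)/def2-SVP in the gas phase, in electronic energy, above the separated molecules. With it comes a 2.2 kcal/mol reaction energy at B3LYP-D3(BJ)/def2-TZVP//B3LYP-D3(BJ)/def2-SVP in the gas phase, in electronic energy, between the separate, relaxed molecules of the two sides. What is the shift against my reference? Going from B3LYP-D3(BJ)/def2-SVP to B3LYP-D3(BJ)/def2-TZVP//B3LYP-D3(BJ)/def2-SVP, in electronic energy in the gas phase, raises the barrier, counted from the separated molecules, by 4.8 kcal/mol.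

Now I keep that basis set and change the functional. This single point delivers a 23.2 kcal/mol barrier at PBE0-D3(BJ)/def2-TZVP//B3LYP-D3(BJ)/def2-SVP in the gas phase, in electronic energy, above the separated molecules. Alongside stands a 2.3 kcal/mol reaction energy at PBE0-D3(BJ)/def2-TZVP//B3LYP-D3(BJ)/def2-SVP in the gas phase, in electronic energy, between the separate, relaxed molecules of the two sides. And the shift against the reference? Going from B3LYP-D3(BJ)/def2-SVP to PBE0-D3(BJ)/def2-TZVP//B3LYP-D3(BJ)/def2-SVP, in electronic energy in the gas phase, raises the barrier, counted from the separated molecules, by 1.4 kcal/mol.

One functional remains on that basis set. I write down a 30.5 kcal/mol barrier at ωB97M-V/def2-TZVP//B3LYP-D3(BJ)/def2-SVP in the gas phase, in electronic energy, above the separated molecules. Its companion is a 1.9 kcal/mol reaction energy at ωB97M-V/def2-TZVP//B3LYP-D3(BJ)/def2-SVP in the gas phase, in electronic energy, between the separate, relaxed molecules of the two sides. Now the final shift. Going from B3LYP-D3(BJ)/def2-SVP to ωB97M-V/def2-TZVP//B3LYP-D3(BJ)/def2-SVP, in electronic energy in the gas phase, raises the barrier, counted from the separated molecules, by 8.7 kcal/mol.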